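Start with what you can read off the drawing: `[CH2:1]=[N+:2]=[N-:6].c1coc([C:9]#[CH:5])n1>>c1coc([C:9]2=[CH:5][N:6]=[N:2][CH2:1]2)n1`. Here `[CH2:1]=[N+:2]=[N-:6]` meets `[CH:5]#[C:9]c1ncco1`. Two bonds form, C1-C9 and N6-C5, and they close a five-membered ring. Which groups sit on the reacting atoms? C5 carries only its hydrogen. C9 carries the oxazol-2-yl ring, joined through the ring carbon that stands between oxygen and nitrogen.

Now change one thing, and you have `[CH:5]#[C:9]c1ccc(C(C)=O)cc1`: the group on C9 is 4-acetylphenyl. Its ketone sits across the benzene ring from the alkyne. You see that in both members the varied group stands directly on an atom that gains a bond.

What would you guess from the structures alone? The forecaster reasoned that the barrier would turn on how well the group on C9 would lower the alkyne's empty orbital. It expected the ketone's pull to weaken on its way across the whole benzene ring. The oxazole's carbon should pull directly, with both heteroatoms beside it. The forecaster reasoned that delocalisation in the oxazole would dilute that pull and limit the gap. It expected the oxazol-2-yl alkyne to have the lower barrier.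

What follows is electronic energy at ωB97M-V/def2-TZVP on geometries from B3LYP-D3(BJ)/def2-SVP in the gas phase, with each barrier counted from the separated molecules, wherever nothing else is named. Now the two barriers. The blind forecast that the oxazol-2-yl member would have the lower barrier holds: the barrier in electronic energy above the separated molecules at ωB97M-V/def2-TZVP//B3LYP-D3(BJ)/def2-SVP in the gas phase for the oxazol-2-yl member, 11.1 kcal/mol, is lower than that for the 4-acetylphenyl member, 17.1 kcal/mol. On the size of the gap, the blind forecast of 1.5 kcal/mol for the gap by which the oxazol-2-yl member would lie below the other, both barriers taken in electronic energy above the separated molecules at ωB97M-V/def2-TZVP//B3LYP-D3(BJ)/def2-SVP in the gas phase, came out 4.5 kcal/mol too small. What does the change of group do to the barrier? The barrier in electronic energy above the separated molecules at ωB97M-V/def2-TZVP//B3LYP-D3(BJ)/def2-SVP in the gas phase of the 4-acetylphenyl member lies 6.0 kcal/mol above that of the oxazol-2-yl member.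

Now look inside each transition state. Bond orders are Wiberg bond orders in the IAO basis, at B3LYP-D3(BJ)/def2-SVP. How far have C1-C9 and N6-C5 come? The two members are about the same in the mean share of their change in bond order that the two forming bonds have made, the share of its change in bond order that C1-C9 has made and the share of its change in bond order that N6-C5 has made, all at the transition state. The transition state is early in both members. And how evenly do the two bonds change? The synchronicity at the transition state of the oxazol-2-yl member, 0.85, is smaller than that at the transition state of the 4-acetylphenyl member, 0.93. C1-C9 and N6-C5 are about equally far along at the transition state of the 4-acetylphenyl member.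

Where does each member end up? You arrive at `C1=C(c2ncco2)CN=N1` and at `CC(=O)c1ccc(C2=CN=NC2)cc1`. For that whole step, the reaction energy in electronic energy between the separate, relaxed molecules of the two sides at ωB97M-V/def2-TZVP//B3LYP-D3(BJ)/def2-SVP in the gas phase for the oxazol-2-yl member, -61.7 kcal/mol, is lower than that for the 4-acetylphenyl member, -56.4 kcal/mol. Finally, put the two barriers beside each other once more with the geometry's own method: the barrier in electronic energy above the separated molecules at B3LYP-D3(BJ)/def2-SVP in the gas phase for the oxazol-2-yl member, 8.0 kcal/mol, is lower than that for the 4-acetylphenyl member, 14.2 kcal/mol.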